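What has to change to turn this open-chain amino compound into a bicyclic one, and how high is the barrier?

The bonds to be made in `C/[CH:1]=[N:4]\[C:9](N)=[CH:2]/C>>C[CH:1]1[N:4]2[C:9]1(N)[CH:2]2C` are C9-C1 and C2-N4, and the double bonds C9-C2 and C1-N4 each drop to a single bond. A carbon-carbon bond forms, a carbon-nitrogen bond forms, a carbon-carbon double bond becomes a single bond and a carbon-nitrogen double bond becomes a single bond: this pattern the step shares with the other members of its class, steps that start from one molecule, all from a public data set, all recomputed alike. For the class it counts which bonds change and which of them share an atom, nothing else in the molecule; no member has more than 9 non-hydrogen atoms.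

Start with the reactant, a single open chain with no ring in it. The chain runs from one methyl group through C1, N4, C9 and C2 to another methyl group. C1 carries a methyl group and one hydrogen and is doubly bonded to N4. N4 bears no hydrogen and is linked to C9 by a single bond. C9 carries an amino group and is doubly bonded to C2, which carries the other methyl group and one hydrogen. In the product, the new bonds C9-C1 and C2-N4 close two three-membered rings, one of C1, N4 and C9, the other of C2, N4 and C9, and the two rings have N4 and C9 in common. N4 now bears three ring bonds, C9 bears the amino group and three ring bonds, and C1 and C2 are saturated ring carbons, each bonded to two ring atoms.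

Gas phase, electronic energies, barriers from the minimum at the reactant end of the path; the geometries come from B3LYP-D3(BJ)/def2-SVP. -1.4 kcal/mol: by so much this step's barrier moves from B3LYP-D3(BJ)/def2-SVP, 69.1 kcal/mol, to ωB97M-V/def2-TZVP, 67.7 kcal/mol. Eight of ten of the 91 steps of its class computed alike show a move between -6.6 kcal/mol and +1.3 kcal/mol, with a median of -2.8 kcal/mol: this step lies inside that span. The class's median move, -2.8 kcal/mol, is smaller than the allowance, so it is the allowance that counts; for a next step of this class computed alike, add the class's median to its barrier at B3LYP-D3(BJ)/def2-SVP and allow 4.1 kcal/mol either way for the barrier at ωB97M-V/def2-TZVP: in the class itself that held for eight of ten or more of the steps. This step's own barriers, 69.1 kcal/mol at B3LYP-D3(BJ)/def2-SVP and 67.7 kcal/mol at ωB97M-V/def2-TZVP, differ by 1.4 kcal/mol; once the median is added the distance is 1.4 kcal/mol (the sum: 66.3 kcal/mol): within the allowance. This step is one of the 91 steps counted.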